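Question: in the step `C[C:1](C#N)=[CH2:9].FC(F)(F)[C:6](=[O:4])[O:10][OH:8]>>C[C@@:1]1(C#N)[CH2:9][O:8]1.FC(F)(F)[C:6]([OH:4])=[O:10]`, which bonds change between which atoms, and how far does the barrier of the step differ between two kinds of calculation?

As drawn, from left to right, this step is an epoxidation of an alkene by a peracid (the Prilezhaev reaction).

The alkene `[CH2:9]=[C:1](C)C#N` has its double bond between C1 and C9, and the two ends carry different groups. C1 bears a methyl group and a cyano group and has no hydrogen; C9 is a methylene end with two hydrogens and no other substituent. The peracid `[O:4]=[C:6]([O:10][OH:8])C(F)(F)F` holds the chain C6, O10, O8, H8. C6 carries the trifluoromethyl group and the carbonyl oxygen O4, and a single bond joins it to O10. The peroxide single bond joins O10 to O8, and O8 bears H8. The methyl, cyano and trifluoromethyl groups take part in no bond change.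

O8 is the oxygen that passes to the alkene. It parts from both of its neighbours in this step: O8-O10 breaks and O8-H8 breaks. In their place C9-O8 forms and C1-O8 forms, and C9-C1 drops to a single bond. H8 stays with the peracid fragment, where H8-O4 forms. C6-O4 drops to a single bond, and O10-C6 rises to a double bond.

New in `C[C@@:1]1(C#N)[CH2:9][O:8]1` is the three-membered ring of C1, C9 and O8, with C1 still bearing its methyl and cyano groups and C9 its two hydrogens. New in `[O:10]=[C:6]([OH:4])C(F)(F)F` is the carboxylic acid group, with O10 as its carbonyl oxygen and O4 as its hydroxyl oxygen.

On geometries from B3LYP-D3(BJ)/def2-SVP throughout: electronic energies in the gas phase, with barriers from the separated molecules. The barrier of this step: 11.4 kcal/mol at B3LYP-D3(BJ)/def2-SVP; 12.7 kcal/mol at B3LYP-D3(BJ)/def2-TZVP; the move, +1.3 kcal/mol. The 149 steps of its class computed alike show +1.9 kcal/mol in the median for that change, eight of ten between +0.8 kcal/mol and +3.1 kcal/mol: this step lies inside that span. Add the class's median to a barrier at B3LYP-D3(BJ)/def2-SVP: in eight of ten or more of these steps the sum lay within 1.2 kcal/mol of the barrier at B3LYP-D3(BJ)/def2-TZVP; on a next step of the class allow for as much. Tried on this step: 13.3 kcal/mol expected, 12.7 kcal/mol found at B3LYP-D3(BJ)/def2-TZVP: off by 0.6 kcal/mol, inside the allowance.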